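`C[Si:2](C)(C)[C@@H:1]1[CH:6]=[CH:4][CH:7]=[C:5]1c1ccco1>>C[Si:2](C)(C)[C:5]1(c2ccco2)[CH:1]=[CH:6][CH:4]=[CH:7]1`

`C[Si:2](C)(C)[C@@H:1]1[CH:6]=[CH:4][CH:7]=[C:5]1OC(F)(F)F>>C[Si:2](C)(C)[C:5]1(OC(F)(F)F)[CH:1]=[CH:6][CH:4]=[CH:7]1`

Taken from left to right as drawn, each of the two reactions is a [1,5]-sigmatropic shift of a silyl group around a cyclopentadiene ring.

The 2-furyl member and the trifluoromethoxy member share one frame: a five-membered carbon ring carrying a trimethylsilyl group, with the same labelled atoms reacting. On the left-hand side of each reaction, the silicon atom Si2 is bonded to C1, a ring carbon that also bears a hydrogen, and the ring holds its two double bonds at C4-C6 and C5-C7. On the right-hand side, Si2 is bonded to C5. The new bond is Si2-C5, and Si2-C1 is lost. Within the ring, C1-C6 rises to a double bond and C7-C4 rises to a double bond. C5-C7 drops to a single bond and C4-C6 drops to a single bond. The one group that is changed is the substituent on C5: a 2-furyl group in the 2-furyl member, a trifluoromethoxy group in the trifluoromethoxy member. On the left-hand side, this group stands on C5, an atom whose bonds change, directly next to C1, which holds the silicon. On the right-hand side, it stands on that same C5, which then holds Si2 too.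

The four numbers rest on the structures optimised at B3LYP-D3(BJ)/def2-SVP; either member's reaction energy is a difference between the reactant and the product, each at its lowest located minimum: right-hand side less left-hand side; what is compared throughout is the electronic reaction energy in the gas phase; a difference of 1.0 kcal/mol or less is too close to call; above that, the lower reaction energy is the more negative or less positive one.

For the reaction energy at B3LYP-D3(BJ)/def2-SVP the calculation returns 7.5 kcal/mol for the 2-furyl member and 7.2 kcal/mol for the trifluoromethoxy member, 0.3 kcal/mol from each other: no lower member is named.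

At B3LYP-D3(BJ)/def2-TZVP the reaction energy of the 2-furyl member is 7.6 kcal/mol and that of the trifluoromethoxy member 6.5 kcal/mol; the difference comes to 1.1 kcal/mol, and the lower value belongs to the trifluoromethoxy member.

On paper, the trifluoromethoxy member's reaction forwards and the 2-furyl member's backwards add up to an exchange, whose energy is the trifluoromethoxy member's reaction energy less the 2-furyl member's.

The shifts from B3LYP-D3(BJ)/def2-SVP to B3LYP-D3(BJ)/def2-TZVP are +0.1 kcal/mol (the 2-furyl member) and -0.7 kcal/mol (the trifluoromethoxy member); the difference reads -0.3 kcal/mol at B3LYP-D3(BJ)/def2-SVP and -1.1 kcal/mol at B3LYP-D3(BJ)/def2-TZVP and so changes by 0.8 kcal/mol.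

For 132 counted pairs from 107 reactions of the class, one reaction energy shifts by 0.4 kcal/mol and a pair's difference by 0.4 kcal/mol (median sizes); in eight pairs out of ten the difference changes by 0.8 kcal/mol at most; of 112 pairs with a lower member at B3LYP-D3(BJ)/def2-SVP, that member is still the lower at B3LYP-D3(BJ)/def2-TZVP in 101, the other one in none, and the call is too close in 11; this pair is one of the pairs counted for the class.

In the case of one more pair from this class, take the difference at B3LYP-D3(BJ)/def2-TZVP to be its value at B3LYP-D3(BJ)/def2-SVP: within 0.8 kcal/mol of that value eight times out of ten; the ranking is kept in 101 of 112 ranked pairs; for a single reaction energy the median shift, 0.4 kcal/mol, is not above the 0.4 kcal/mol by which a difference changes; the counts compare one setting with the other and give no verdict on either level.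

Carried over unchanged, this pair's difference would be off by 0.8 kcal/mol, within the 0.8 kcal/mol allowed; no ranking can be given at B3LYP-D3(BJ)/def2-SVP; at B3LYP-D3(BJ)/def2-TZVP the trifluoromethoxy member is the lower.

How often such an estimate holds was counted on some computed cases of the class; for further cases it may hold less often.

With the geometries unchanged, a better level, ωB97M-V/def2-TZVP, gives reaction energies of +5.3 kcal/mol for the 2-furyl member and +6.3 kcal/mol for the trifluoromethoxy member. By those values the two reaction energies are too close to rank.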